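`[CH2:6]=[O+:3][O-:4].c1cc([CH:1]=[CH2:9])co1>>c1cc([C@@H:1]2[O:4][O:3][CH2:6][CH2:9]2)co1`

`[CH2:6]=[O+:3][O-:4].C1CC1[CH:1]=[CH2:9]>>C1CC1[C@H:1]1[O:4][O:3][CH2:6][CH2:9]1`

Taken from left to right as drawn, the one reaction is a 1,3-dipolar cycloaddition of a carbonyl oxide to an alkene and so is the other.

The left-hand side of both reactions has the same carbonyl oxide: methylene carbon C6 is double-bonded to O3, which is bonded to O4, with the positive charge drawn on O3 and the negative charge on O4. Beside it stands an alkene, whose methylene end C9 is double-bonded to C1. The right-hand side of each reaction is one uncharged molecule, a saturated five-membered ring of three carbons and two adjacent oxygens. Going round that ring, the atoms run C1, O4, O3, C6, C9 and back to C1. Two bonds form in both the 3-furyl member and the cyclopropyl member: C6-C9 and O4-C1. C6-O3 drops to a single bond, and C9-C1 drops to a single bond. The one group that changes stands on C1. In the 3-furyl member it is a five-membered ring of four carbons and one oxygen, attached through a ring carbon separated from the ring oxygen by one further carbon. In the cyclopropyl member it is a three-carbon ring. On the left-hand side, the group stands on alkene carbon C1; on the right-hand side, it stands on the same atom, now a ring carbon bonded to O4 and C9.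

Reactants and products keep the structures optimised at B3LYP-D3(BJ)/def2-SVP, at whichever level their energy is computed; the four reaction energies are electronic energies, computed for the gas phase; right-hand side less left-hand side, taken between the separate, relaxed molecules of the two sides: that is either member's reaction energy; lower means more negative or less positive, and a lower member is named only where the two differ by more than 1.0 kcal/mol.

The 3-furyl member's reaction energy at B3LYP-D3(BJ)/def2-SVP amounts to -64.9 kcal/mol, the cyclopropyl member's to -69.2 kcal/mol: the cyclopropyl member is lower in reaction energy by 4.3 kcal/mol.

The 3-furyl member has a reaction energy of -58.2 kcal/mol at B3LYP-D3(BJ)/def2-TZVP, the cyclopropyl member one of -61.4 kcal/mol; the difference comes to 3.2 kcal/mol, and the lower value belongs to the cyclopropyl member.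

Run the cyclopropyl member's reaction forwards and the 3-furyl member's backwards, on paper: the energy of that exchange is the cyclopropyl member's reaction energy less the 3-furyl member's.

As the level changes, the 3-furyl member's reaction energy shifts by +6.7 kcal/mol, the cyclopropyl member's by +7.8 kcal/mol: the difference goes from -4.3 kcal/mol to -3.2 kcal/mol, a change of 1.1 kcal/mol.

For this class the count runs over 196 pairs, which draw on 175 reactions: one reaction energy shifts by 6.9 kcal/mol and a pair's difference by 0.4 kcal/mol (median sizes); in eight pairs out of ten the difference changes by 0.9 kcal/mol at most; ranking is possible at B3LYP-D3(BJ)/def2-SVP for 136 pairs: at B3LYP-D3(BJ)/def2-TZVP the ranking comes out the same in 126, opposite in none, too close to call in 10; this pair is part of that count.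

If a further pair from the class is to be judged, the difference at B3LYP-D3(BJ)/def2-TZVP can be put equal to the one at B3LYP-D3(BJ)/def2-SVP, a rule that is off by 0.9 kcal/mol or less eight times out of ten; the lower member stays the lower in 126 of 136 pairs that can be ranked; single reaction energies are shifted at least twice as much, 6.9 kcal/mol against 0.4 kcal/mol in the median; whether either level is right in itself, these counts do not say.

Carried over unchanged, this pair's difference would be off by 1.1 kcal/mol, outside the 0.9 kcal/mol allowed; at B3LYP-D3(BJ)/def2-SVP as at B3LYP-D3(BJ)/def2-TZVP, the lower reaction energy belongs to the cyclopropyl member.

How often such an estimate holds was counted on some computed cases of the class; for further cases it may hold less often.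

On the same geometries the more reliable ωB97M-V/def2-TZVP gives reaction energies of -69.3 kcal/mol for the 3-furyl member and -72.0 kcal/mol for the cyclopropyl member.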